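The forecaster could see the drawn structures, the list of bonds that change, the level and the medium; it saw no energy, no length and no bond order. The reactant `O=[C:1]1[O:7][CH2:8][CH:9]1O` is a ring of four atoms, C1, O7, C8 and C9. C1 carries a carbonyl oxygen outside the ring, and C9 carries a hydroxyl group. The products are `O[CH:9]=[CH2:8]` and `O=[C:1]=[O:7]`. Reading one side against the other, C9-C1 breaks and C8-O7 breaks. C9-C8 rises to a double bond, and C1-O7 rises to a double bond. No bond forms between the two fragments, so the whole change takes place among the four atoms of the ring.

The forecaster reasoned that both ring bonds would give way in one step, with unequal progress. It pictured O7 leaving C8 while the carbon-carbon bond still followed, so that C8-O7 should be the more stretched of the two and C9-C1 should be stretched less. The forecaster argued that opening the small ring and releasing a very stable triatomic product would supply driving force, and that this should pull the saddle point toward the reactant side. The forecaster thought that the hydroxyl group on C9 could stabilise the developing double bond, and that this should take something off the barrier. It reasoned also that two single bonds would be breaking with scant compensation at the saddle point, so the barrier was expected to stay in the range of thermal fragmentations of such rings. The forecaster judged that both bonds would be only partly broken and that the departing fragment would still be bent, so it expected a central geometry.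

Geometry comes first. In the optimised reactant the ring shows C9-C1 measuring 1.54 Å at the reactant end of the path and C8-O7 measuring 1.46 Å. At the saddle point, where the reacting atoms form a ring of four atoms, the carbon-carbon bond appears as C9-C1 measuring 1.75 Å at the transition state. On this distance, the forecast of 1.95 Å for C9-C1 was 0.20 Å too long. The carbon-oxygen bond of the ring is found as C8-O7 measuring 2.11 Å. The forecast of 2.08 Å for C8-O7 was 0.03 Å too short, which counts as a hit.

Next comes the height of the saddle point. For what follows, the level is ωB97M-V/def2-TZVP//B3LYP-D3(BJ)/def2-SVP in the gas phase and the energies are given in electronic energy, unless something else is named; a barrier is counted from the minimum at the reactant end of the path. The calculation gives a 42.5 kcal/mol barrier in electronic energy above the minimum at the reactant end of the path at ωB97M-V/def2-TZVP//B3LYP-D3(BJ)/def2-SVP in the gas phase. As to that energy, the blind forecast of 41.0 kcal/mol for the barrier in electronic energy above the minimum at the reactant end of the path at ωB97M-V/def2-TZVP//B3LYP-D3(BJ)/def2-SVP in the gas phase was 1.5 kcal/mol too low, which counts as a hit. The other end of the path is reached with a -19.0 kcal/mol reaction energy in electronic energy between the minima at the two ends of the path at ωB97M-V/def2-TZVP//B3LYP-D3(BJ)/def2-SVP in the gas phase.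

How far have the bonds come at the saddle point? Here bond orders are Wiberg bond orders in the IAO basis and charges are IAO charges, at B3LYP-D3(BJ)/def2-SVP. By this count C9-C1 has covered 37% of the way to its product bond order at the transition state, and C8-O7 has covered 72% of the way to its product bond order. For the pair, the two breaking bonds have made 55% of their change in bond order on average. Concerning the position along the path, the blind forecast that the transition state would be central holds: this is a central transition state.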